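What happens when vinylacetic acid and methanol react in this step, and what does its barrier come to?

The bonds change in a ring of six reacting atoms at the saddle point, and the step as drawn is `C=[CH:9][CH2:4][C:6](O)=[O:1].C[OH:7]>>C=[CH:9][C:6](O)([OH:1])[CH2:4][O:7]C`. This step is classed by the bonds that change in it: a carbon-carbon bond forms, a carbon-oxygen bond forms, a hydrogen-oxygen bond forms, a carbon-carbon bond breaks, a hydrogen-oxygen bond breaks and a carbon-oxygen double bond becomes a single bond; the other members are steps that start from two molecules, taken from a public data set and computed anew, that share this pattern. For the class it counts which bonds change and which of them share an atom, nothing else in the molecules; no member has more than 10 non-hydrogen atoms.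

Let us take the two molecules one at a time. The acid is a chain of four carbons. Its carboxyl carbon, C6, carries the carbonyl oxygen O1 and a hydroxy group, and it is joined to the methylene carbon C4, which has two hydrogens. C4 is joined to C9, the inner carbon of a vinyl group; C9 has one hydrogen and a double bond to a terminal methylene. Methanol brings O7, which bears a methyl group and the hydroxy hydrogen H7.

Now the changes, pair by pair. C4-C9 breaks, and C6-C9 forms. O7-H7 breaks, and C4-O7 forms. O1-H7 forms, and C6-O1 drops to a single bond.

The two molecules have become one product. C6 now bears two hydroxy groups and the vinyl group in addition to C4, and C4 now bears a methoxy group.

B3LYP-D3(BJ)/def2-SVP for energies, geometries and harmonic frequencies alike, ideal gases at 298.15 K and 1 atm each; in this class two molecules meet at the saddle point, and barriers count from the separated molecules. To reach a free energy of activation the electronic barrier is corrected for zero-point energy, for thermal enthalpy and, through minus the temperature times its change, for entropy. This step's barrier goes from 72.8 kcal/mol in electronic energy to 84.6 kcal/mol in free energy: by +11.8 kcal/mol. Two molecules become one unit at the saddle point, so free motion turns into vibration: the entropy term alone comes to +13.1 kcal/mol. +10.9 kcal/mol is the median correction over 33 of the class's steps, and +9.7 kcal/mol to +11.7 kcal/mol holds four in five of them; the step told here lies over that range. A margin of 1.2 kcal/mol around the electronic barrier plus 10.9 kcal/mol took in at least four in five of these steps: keep it for a further step. For this step the sum is 83.7 kcal/mol, the computed barrier 84.6 kcal/mol: a gap of 0.9 kcal/mol, inside the margin; the margin is the longer of that range's two sides from the median, so a step beyond the end nearer the median can still lie inside it.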